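In `C[Si](C)(C)[C@@:6]1(C)[CH2:7][CH:5]=[N:8]1>>C[Si](C)(C)/[C:6](C)=[N:8]\[CH:5]=[CH2:7]`, the left side is a four-membered ring of three carbons and one nitrogen. C6 carries a trimethylsilyl group and a methyl group, and it is bonded to N8 and to the methylene carbon C7. C5 carries one hydrogen and is double-bonded to N8. On the right side the ring is gone: C7-C6 breaks, C7-C5 rises to a double bond, N8-C6 rises to a double bond and C5-N8 drops to a single bond. The trimethylsilyl group and the methyl group stay on C6 throughout.

The step drawn here, read from left to right, is a four-electron ring opening of a 1-azetine.

For anyone planning around this azetine, the questions are plain. How high is the climb to the saddle point? How far does that figure move with the kind of energy quoted? How far does it move with the functional and basis set? And where does the step end up?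

Some ground rules come before any figure: the level is ωB97M-V/def2-TZVP//B3LYP-D3(BJ)/def2-SVP in the gas phase, the energies are given in electronic energy and a barrier is counted from the reactant at its lowest located minimum, unless something else is named. On that footing the ring opening has a barrier that comes to 30.3 kcal/mol in electronic energy above the reactant at its lowest located minimum at ωB97M-V/def2-TZVP//B3LYP-D3(BJ)/def2-SVP in the gas phase.

Now take the kinds of energy one at a time. Zero-point energy comes in next, giving a barrier that comes to 28.7 kcal/mol in electronic energy with zero-point energy above the reactant at its lowest located minimum at ωB97M-V/def2-TZVP//B3LYP-D3(BJ)/def2-SVP in the gas phase. The enthalpy of activation is the heat needed at constant pressure to take the reactant to the saddle point. The enthalpy figure is a barrier that comes to 28.7 kcal/mol in enthalpy above the reactant at its lowest located minimum at ωB97M-V/def2-TZVP//B3LYP-D3(BJ)/def2-SVP in the gas phase. The step then shows a barrier that comes to 28.7 kcal/mol in free energy (harmonic, 1 atm) above the reactant at its lowest located minimum at ωB97M-V/def2-TZVP//B3LYP-D3(BJ)/def2-SVP in the gas phase. Changing the standard state gives a barrier that comes to 28.7 kcal/mol in free energy (harmonic, 1 M) above the reactant at its lowest located minimum at ωB97M-V/def2-TZVP//B3LYP-D3(BJ)/def2-SVP in the gas phase. Treating the low modes differently gives a barrier that comes to 28.6 kcal/mol in free energy (low modes after Grimme, 1 atm) above the reactant at its lowest located minimum at ωB97M-V/def2-TZVP//B3LYP-D3(BJ)/def2-SVP in the gas phase. That treatment at the other standard state gives a barrier that comes to 28.6 kcal/mol in free energy (low modes after Grimme, 1 M) above the reactant at its lowest located minimum at ωB97M-V/def2-TZVP//B3LYP-D3(BJ)/def2-SVP in the gas phase. The level used for the geometries offers its own comparison. The barrier, counted from the reactant at its lowest located minimum, falls by 1.6 kcal/mol when enthalpy takes the place of electronic energy at B3LYP-D3(BJ)/def2-SVP in the gas phase, and the barrier, counted from the reactant at its lowest located minimum, falls by 1.6 kcal/mol when free energy (harmonic, 1 atm) takes the place of electronic energy at B3LYP-D3(BJ)/def2-SVP in the gas phase.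

Now keep the geometries and change the method. On the geometries optimised at B3LYP-D3(BJ)/def2-SVP, the saddle point's and those of the minima on both sides, the barrier in electronic energy above the reactant at its lowest located minimum in the gas phase comes to 27.5 kcal/mol at B3LYP-D3(BJ)/def2-SVP, 25.8 kcal/mol at B3LYP-D3(BJ)/def2-TZVP, 30.2 kcal/mol at M06-2X/def2-TZVP, 29.0 kcal/mol at PBE0-D3(BJ)/def2-TZVP and 30.3 kcal/mol at ωB97M-V/def2-TZVP. Set against the level of the geometries, in electronic energy in the gas phase, the change from B3LYP-D3(BJ)/def2-SVP to B3LYP-D3(BJ)/def2-TZVP//B3LYP-D3(BJ)/def2-SVP lowers the barrier, counted from the reactant at its lowest located minimum, by 1.7 kcal/mol. Likewise, in electronic energy in the gas phase, the change from B3LYP-D3(BJ)/def2-SVP to M06-2X/def2-TZVP//B3LYP-D3(BJ)/def2-SVP raises the barrier, counted from the reactant at its lowest located minimum, by 2.7 kcal/mol, and in electronic energy in the gas phase, the change from B3LYP-D3(BJ)/def2-SVP to PBE0-D3(BJ)/def2-TZVP//B3LYP-D3(BJ)/def2-SVP raises the barrier, counted from the reactant at its lowest located minimum, by 1.5 kcal/mol.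

Last comes the surrounding medium. The barrier, counted from the reactant at its lowest located minimum, moves by 0.2 kcal/mol on the way from the gas phase into a conductor-like polarizable continuum model of acetonitrile, at B3LYP-D3(BJ)/def2-SVP, in electronic energy: the two values count as about the same, and the barrier, counted from the reactant at its lowest located minimum, moves by 0.7 kcal/mol on the way from the gas phase into the SMD (solvation model based on density) continuum model of acetonitrile, at B3LYP-D3(BJ)/def2-SVP, in electronic energy: the two values count as about the same. Next, the barrier, counted from the reactant at its lowest located minimum, moves by 0.1 kcal/mol on the way from the gas phase into a conductor-like polarizable continuum model of toluene, at B3LYP-D3(BJ)/def2-SVP, in electronic energy: the two values count as about the same, and the barrier, counted from the reactant at its lowest located minimum, moves by 0.7 kcal/mol on the way from the gas phase into the SMD (solvation model based on density) continuum model of toluene, at B3LYP-D3(BJ)/def2-SVP, in electronic energy: the two values count as about the same.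

The ring opening has a -6.6 kcal/mol reaction energy in electronic energy between the minima at the two ends of the path at B3LYP-D3(BJ)/def2-SVP in the gas phase. It also has a -1.9 kcal/mol reaction energy in electronic energy between the minima at the two ends of the path at ωB97M-V/def2-TZVP//B3LYP-D3(BJ)/def2-SVP in the gas phase.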